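`FC(F)(F)[C:3]#[N+:8][O-:5].c1coc([C:6]2=[CH:1]CCC2)n1`

Notes on one saddle point. The ring to keep in view has five atoms at the saddle point: C3, N8, O5, C1 and C6. The step as drawn:

`FC(F)(F)[C:3]#[N+:8][O-:5].c1coc([C:6]2=[CH:1]CCC2)n1>>FC(F)(F)[C:3]1=[N:8][O:5][C@H:1]2CCC[C@@:6]12c1ncco1`

The step drawn here, read from left to right, is a 1,3-dipolar cycloaddition of a nitrile oxide to an alkene.

Reading the left side first: C3 carries the trifluoromethyl group and is triple-bonded to N8. N8 has the formal plus charge, and O5 on N8 has the formal minus charge. In the other molecule, C6 and C1 share the double bond of a five-membered carbon ring. C6 also carries a second five-membered ring, one holding an oxygen and a nitrogen, and C1 has one hydrogen. Two bonds form, C3-C6 and O5-C1. C6-C1 drops to a single bond. C3-N8 is drawn triple on the left and double on the right. On the right, C6 is bonded to four carbons and C1 is bonded to O5.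

The saddle point and the minima on both sides were optimised at B3LYP-D3(BJ)/def2-SVP in the gas phase. Every other level here is a single point on those same structures. Now the open questions. How high is the barrier at the geometry's own level? What does each other level give for it? What reaction energy does each level give? How far does each barrier stand from the one at the geometry's own level?

Unless the sentence names something else, read every energy as electronic energy at B3LYP-D3(BJ)/def2-SVP in the gas phase and every barrier as measured from the separated molecules.

Start with the climb to the saddle point. With the saddle point and the minima on both sides kept as optimised at B3LYP-D3(BJ)/def2-SVP, the barrier in electronic energy above the separated molecules in the gas phase comes to 6.6 kcal/mol at B3LYP-D3(BJ)/def2-SVP, 16.1 kcal/mol at B3LYP/def2-SVP, 5.2 kcal/mol at B3LYP-D3(BJ)/6-31G(d), 15.5 kcal/mol at M06-2X/def2-TZVP, 11.6 kcal/mol at ωB97X-D/6-311+G(d,p) and 14.9 kcal/mol at ωB97X-D/def2-TZVP.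

Now the two ends of the path. The geometry's own level gives a -48.1 kcal/mol reaction energy at B3LYP-D3(BJ)/def2-SVP in the gas phase, in electronic energy, between the separate, relaxed molecules of the two sides. Next on my list is a -39.0 kcal/mol reaction energy at B3LYP/def2-SVP//B3LYP-D3(BJ)/def2-SVP in the gas phase, in electronic energy, between the separate, relaxed molecules of the two sides. The third entry is a -51.2 kcal/mol reaction energy at B3LYP-D3(BJ)/6-31G(d)//B3LYP-D3(BJ)/def2-SVP in the gas phase, in electronic energy, between the separate, relaxed molecules of the two sides. Then I note a -51.4 kcal/mol reaction energy at M06-2X/def2-TZVP//B3LYP-D3(BJ)/def2-SVP in the gas phase, in electronic energy, between the separate, relaxed molecules of the two sides. The last two entries are a -53.0 kcal/mol reaction energy at ωB97X-D/6-311+G(d,p)//B3LYP-D3(BJ)/def2-SVP in the gas phase, in electronic energy, between the separate, relaxed molecules of the two sides and a -49.3 kcal/mol reaction energy at ωB97X-D/def2-TZVP//B3LYP-D3(BJ)/def2-SVP in the gas phase, in electronic energy, between the separate, relaxed molecules of the two sides.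

Back to the barrier, for the shifts, with the levels in the same order. For the first one, with B3LYP-D3(BJ)/def2-SVP as the reference, B3LYP/def2-SVP//B3LYP-D3(BJ)/def2-SVP gives a barrier, counted from the separated molecules, that is 9.5 kcal/mol higher, in electronic energy in the gas phase. Next on the list, with B3LYP-D3(BJ)/def2-SVP as the reference, B3LYP-D3(BJ)/6-31G(d)//B3LYP-D3(BJ)/def2-SVP gives a barrier, counted from the separated molecules, that is 1.4 kcal/mol lower, in electronic energy in the gas phase. Moving on to the next name, with B3LYP-D3(BJ)/def2-SVP as the reference, M06-2X/def2-TZVP//B3LYP-D3(BJ)/def2-SVP gives a barrier, counted from the separated molecules, that is 8.9 kcal/mol higher, in electronic energy in the gas phase. Then, with B3LYP-D3(BJ)/def2-SVP as the reference, ωB97X-D/6-311+G(d,p)//B3LYP-D3(BJ)/def2-SVP gives a barrier, counted from the separated molecules, that is 5.0 kcal/mol higher, in electronic energy in the gas phase. Closing the list, with B3LYP-D3(BJ)/def2-SVP as the reference, ωB97X-D/def2-TZVP//B3LYP-D3(BJ)/def2-SVP gives a barrier, counted from the separated molecules, that is 8.3 kcal/mol higher, in electronic energy in the gas phase.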